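`CC(=O)CC[C:8](C)([CH3:9])[Se@@:4](C)=[O:7]>>CC(=O)CC[C:8](C)=[CH2:9].C[Se:4][OH:7]`

`C[Se@:4](=[O:7])[C:8](C)(CCC(F)(F)F)[CH3:9]>>C[Se:4][OH:7].C[C:8](CCC(F)(F)F)=[CH2:9]`

As drawn, from left to right, either reaction is a selenoxide syn elimination.

The single change between the two structures lies at the end of a carbon chain: the acetyl member carries an acetyl group there, and the trifluoromethyl member carries a trifluoromethyl group. The rest of the reactant is common to both. Each reactant is a methyl selenoxide in which Se4 bears a methyl group and O7 and is bonded to C8. Besides Se4, C8 bears a methyl group, the methyl carbon C9, and a chain of two methylene groups that ends in the changed group. That group stands on no reacting atom and next to none: two methylene carbons lie between it and C8.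

In both reactions, H9 passes from C9 to O7. The H9-O7 bond forms, while the H9-C9 bond and the C8-Se4 bond break. C9-C8 rises to a double bond. The selenium-oxygen bond, drawn double in each reactant, is drawn single in the selenium product. Each reaction gives two products. One is an alkene with a methylene end at C9, a methyl group on C8, and the chain with its acetyl or trifluoromethyl group intact. The other, common to both members, is methaneselenenic acid, in which Se4 bears its methyl group and O7, and O7 bears the former H9.

The energies at both levels rest on the geometries optimised at B3LYP-D3(BJ)/def2-SVP; two barriers that lie 1.0 kcal/mol or less apart count as too close to call; electronic energy and the gas phase apply to every barrier here; the zero of both barriers is the reactant at its lowest located minimum.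

At B3LYP/def2-SVP, the acetyl member has a barrier of 18.7 kcal/mol and the trifluoromethyl member one of 17.1 kcal/mol: the two lie 1.6 kcal/mol apart, and the trifluoromethyl member has the lower barrier.

At B3LYP-D3(BJ)/def2-SVP the calculation gives 19.2 kcal/mol for the acetyl member and 18.1 kcal/mol for the trifluoromethyl member; the gap is 1.1 kcal/mol, and the lower barrier is the trifluoromethyl member's.

The change from B3LYP/def2-SVP to B3LYP-D3(BJ)/def2-SVP moves the acetyl member's barrier by +0.5 kcal/mol and the trifluoromethyl member's by +1.0 kcal/mol; the gap between the two, counted as the trifluoromethyl member's barrier less the acetyl member's, changes from -1.6 kcal/mol to -1.1 kcal/mol, by 0.5 kcal/mol.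

For the 76 pairs counted in this class, which 74 reactions make up, a barrier's move has a median size of 1.0 kcal/mol, a gap's move one of 0.6 kcal/mol, and eight of ten gaps move by no more than 1.3 kcal/mol; of the 47 pairs with a called gap at B3LYP/def2-SVP the order is the same at B3LYP-D3(BJ)/def2-SVP for 39, the other way round for 2 and too close to call for 6; this pair is one of those counted.

Should a further pair of this class come up, take the gap at B3LYP/def2-SVP as the estimate of the gap at B3LYP-D3(BJ)/def2-SVP, usually to within 1.3 kcal/mol; the barriers themselves move somewhat further: 1.0 kcal/mol in the median against 0.6 kcal/mol, less than twice as far; these numbers leave aside how near either level comes to the truth.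

This pair's own move of the gap, 0.5 kcal/mol, lies within the 1.3 kcal/mol that covers eight cases of ten; the trifluoromethyl member has the lower barrier at B3LYP/def2-SVP and at B3LYP-D3(BJ)/def2-SVP alike: the order holds.

How often such an estimate holds was counted on some computed cases of the class; for further cases it may hold less often.

The barriers are better taken from ωB97M-V/def2-TZVP, which on the same geometries gives 28.1 kcal/mol for the acetyl member and 25.7 kcal/mol for the trifluoromethyl member.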